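`c1ccc([CH:7]=[N+:8]=[N-:6])cc1.CS[C:2]#[C:9]C`

Two bonds have to be made, C7-C2 and N6-C9, and the drawing marks none as broken: `c1ccc([CH:7]=[N+:8]=[N-:6])cc1.CS[C:2]#[C:9]C>>CS[C:2]1=[C:9](C)[N:6]=[N:8][C@@H:7]1c1ccccc1`. On the left stands the diazo compound. C7 carries the phenyl ring and one hydrogen and is joined to N8, the middle nitrogen, and N8 is joined to the end nitrogen N6. The second molecule is an alkyne: C2 carries the methylthio group, C9 carries a methyl group, and a triple bond joins the two carbons.

On the right the two molecules have become one ring of five atoms, running C7, C2, C9, N6, N8 and back to C7. C7-N8, drawn double on the left, drops to a single bond. C2-C9, drawn triple on the left, is drawn double on the right. N6-N8 is drawn double on both sides. The phenyl ring stays on C7, the methylthio group on C2 and the methyl group on C9.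

The step drawn here, read from left to right, is a 1,3-dipolar cycloaddition of a diazo compound to an alkyne.

Following the step along its path takes two conventions. The setting, unless another is named: electronic energy, B3LYP-D3(BJ)/def2-SVP, the gas phase, with a barrier measured from the complex of the two partners. The bond orders are of Wiberg's kind, in the IAO basis. The two bonds to watch are C7-C2 and N6-C9, with C7 and N6 belonging to the diazo compound and C2 and C9 to the alkyne.

Where on the path does the transition state lie? The transition state is reached at 33% of the stretch of the path in which the bonds change. The atoms to look at there are C7 and C2, and N6 and C9. 33% of the way along the stretch of the path in which the bonds change, the electronic energy at B3LYP-D3(BJ)/def2-SVP in the gas phase lies 18.5 kcal/mol above the complex of the two partners; C7-C2 measures 2.30 Å (bond order 0.27), N6-C9 measures 2.24 Å (0.27).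

How high is the barrier of this step? The calculation gives a barrier of 18.5 kcal/mol at B3LYP-D3(BJ)/def2-SVP in the gas phase, in electronic energy, above the complex of the two partners. Beside it stands a barrier of 20.3 kcal/mol at ωB97M-V/def2-TZVP//B3LYP-D3(BJ)/def2-SVP in the gas phase, in electronic energy, above the complex of the two partners. The path has a single stage.

How far have the bond changes come at the transition state? Judged by how far the bond changes have come at the transition state, 26% on average (under 40% early, over 60% late), the transition state is early; the per cent of the stretch says where it lies on the way, which is another measure.

How long, and of what order, are C7-C2 and N6-C9 on the other side of the barrier? 96% of the way along the stretch of the path in which the bonds change, the electronic energy at B3LYP-D3(BJ)/def2-SVP in the gas phase lies 29.6 kcal/mol below the complex of the two partners; C7-C2 measures 1.61 Å (bond order 0.94), N6-C9 measures 1.55 Å (0.99). At 96% of that stretch the path is not yet at its end: the energy there lies 12.8 kcal/mol above the minimum at the product end of the path. The step as a whole has a reaction energy of -42.4 kcal/mol at B3LYP-D3(BJ)/def2-SVP in the gas phase, in electronic energy, between the minima at the two ends of the path.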